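Read this step with me from left to right: `F/[CH:5]=[CH:9]/[CH:4]=[CH2:2].O=C[C:1](F)=[CH2:7]>>O=C[C@@:1]1(F)[C@H:5](F)[CH:9]=[CH:4][CH2:2][CH2:7]1`. The forecaster thought at once of the aldehyde group, which should draw electron density out of the alkene and make C7 at its unsubstituted end the electrophilic site. The step drawn here, read from left to right, is a Diels-Alder reaction. Partner A is `[CH2:2]=[CH:4]/[CH:9]=[CH:5]/F`, which bears C2, C4, C5 and C9, and partner B is `[CH2:7]=[C:1](F)C=O`, which bears C1 and C7. You can read the essentials off the drawing: C2-C7 and C5-C1 are the two new bonds, and the product ring has six atoms.

What about partner A? The forecaster reasoned that the fluorine on C5 would act as a weak donor through its lone pairs and would push electron density toward C2 at the opposite terminus. The forecaster concluded that the strongest orbital match should lie between C2 and C7. It reasoned that C2-C7 should be well advanced at the transition state. The forecaster expected C5-C1 to lag well behind because it would link two fluorine-bearing carbons and also carry the aldehyde on C1. How long would each bond be? The forecaster guessed a length for each, with C2-C7 clearly the shorter of the two.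

And what would all this cost? The forecaster reasoned that the aldehyde group would narrow the gap between the reacting orbitals and would keep the step accessible. It argued that the two fluorines would add repulsion and would reduce overlap at the lagging bond. Partner A would also have to leave its extended form for the cisoid one, and that would add to the cost. The forecaster concluded that the barrier would lie somewhat above that of the parent unsubstituted pair. The forecaster judged that one bond fairly advanced and one barely begun would put the transition state centrally, midway between reactants and product.

Now to the calculation, and you can take the items one at a time. What kind of saddle point do we have? The optimised structure has a single imaginary frequency of 460i cm-1, and the path runs in one stage.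

Where do the atoms of the first new bond stand? The saddle point puts C2-C7 at 2.03 Å at the transition state. The forecast of 2.12 Å for C2-C7 turned out 0.09 Å too long, which counts as a hit. And the second new bond? Here the structure has C5-C1 at 2.62 Å. The forecast of 2.70 Å for C5-C1 turned out 0.08 Å too long, which counts as a hit. For scale, look at the product, with C2-C7 at 1.53 Å at the product end of the path and C5-C1 at 1.53 Å.

How far has each bond come in electronic terms? For this question, the charges are IAO charges and the bond orders are of Wiberg's kind, in the IAO basis, at B3LYP-D3(BJ)/def2-SVP. C2-C7 stands at 48% of its change in bond order at the transition state, and C5-C1 stands at 19% of its change in bond order. On average the two forming bonds stand at 33% of their change in bond order. As to the look of the transition state, the blind forecast that the transition state would be central does not hold: this is an early transition state.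

Read the drawing once more: C4-C9 rises to a double bond, while C2-C4, C9-C5 and C7-C1 each drop to a single bond. What do these bonds look like at the saddle point? In partner A you find C4-C9 with a bond order of 1.35 at the transition state, next to C2-C4 with a bond order of 1.43 and C9-C5 with a bond order of 1.53. In partner B the saddle point shows C7-C1 with a bond order of 1.40.

Does charge cross between the partners? Partner A has given up 0.14 e of charge at the transition state, and partner B has taken up 0.14 e of charge at the transition state.

That leaves the energy, and you need one convention for it: unless something else is named, barriers are counted from the separated molecules and given in electronic energy, in the gas phase, at ωB97M-V/def2-TZVP//B3LYP-D3(BJ)/def2-SVP. For the step as a whole the calculation gives a reaction energy of -47.9 kcal/mol in electronic energy between the separate, relaxed molecules of the two sides at ωB97M-V/def2-TZVP//B3LYP-D3(BJ)/def2-SVP in the gas phase. What does it cost to bend the partners? The electronic distortion energy of partner B at B3LYP-D3(BJ)/def2-SVP in the gas phase, 9.9 kcal/mol, is smaller than that of partner A, 17.1 kcal/mol. Against those costs stands an electronic interaction energy of -16.5 kcal/mol between the two distorted partners at the transition state at B3LYP-D3(BJ)/def2-SVP in the gas phase.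

How high is the climb, then? One figure for it is a 10.4 kcal/mol barrier in electronic energy above the separated molecules at B3LYP-D3(BJ)/def2-SVP in the gas phase. The second figure is an 18.1 kcal/mol barrier in electronic energy above the separated molecules at ωB97M-V/def2-TZVP//B3LYP-D3(BJ)/def2-SVP in the gas phase. The blind forecast of 20.0 kcal/mol for the barrier in electronic energy above the separated molecules at ωB97M-V/def2-TZVP//B3LYP-D3(BJ)/def2-SVP in the gas phase turned out 1.9 kcal/mol too high, which counts as a hit.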